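What sits on and beside the reacting atoms? The reaction as drawn is `c12c([nH]c(cc2C(=O)N/N=C/c2cc([N+](=O)[O-])ccc2)=O)[nH]c([nH:2][c:4]1=[O:5])=O.[OH2:9]>>[nH]1c2c([c:4]([OH:5])[n:2]c1=O)c(C(N/N=C/c1cccc(c1)[N+](=O)[O-])=O)cc(=O)[nH]2.[OH2:9]`. N2 carries H2 and stands in a ring between C4 and a second carbon that bears a carbonyl oxygen. C4 carries O5 as its carbonyl oxygen, and its other ring neighbour is a fusion carbon shared with the pyridone ring. On the next carbon of that pyridone ring stands the acyl hydrazone arm with its nitrophenyl end. The water brings O9 with H9.

Which bonds have to change? O5-H9 and H2-O9 form, while N2-H2 and H9-O9 break. In the product C4-O5 becomes a single bond and N2-C4 gains double-bond character. The change drawn is a proton shift from a nitrogen to the oxygen of the carbonyl group beside it, with water carrying the proton.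

What would one expect from these structures alone? The forecaster was given the structures, the changing bonds, the method and what was asked, and no number. The forecaster pictured one water bridging N2 and O5. It reasoned that two carbonyl-type neighbours would make H2 fairly acidic and help the transfer. The barrier would have to pay for giving up the amide arrangement and for closing the cycle. The forecaster thought that a single water bridge would bring down a very high direct value. The proton H2 should be in flight at the saddle point. The forecaster argued that oxygen forms shorter bonds to hydrogen than nitrogen does. It expected the water oxygen to act as a relay, and it expected H2-O9 to be the shorter of the bonds to H2.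

What has to be known is how long the bonds around H9 and H2 are in each picture. The reactant has an N2-H2 separation of 1.02 Å at the path's start and an H9-O9 distance of 0.97 Å at the path's start. The transition state shows lengths of 1.31 Å for O5-H9 and 1.13 Å for H2-O9 and 1.41 Å for N2-H2 and 1.14 Å for H9-O9. The product has O5-H9 measuring 1.00 Å at the path's product end and an H2-O9 distance of 0.98 Å at the path's end.

What of the two distances around H2? The blind guess of 1.19 Å for H2-O9 at the transition state ended up 0.06 Å too long. The forecast of 1.31 Å for N2-H2 proved 0.10 Å too short.

How much bonding does each contact carry? GFN2-xTB yielded the bond orders, of Wiberg's kind. Around H2 the calculation gives an N2-H2 bond order of 0.28 at the saddle and an H2-O9 bond order of 0.57. Around H9 it has an H9-O9 bond order of 0.52 and an O5-H9 bond order of 0.31. And the bonds at C4? The transition state carries an N2-C4 bond order of 1.31 and a C4-O5 bond order of 1.42.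

How high does the step stand, and what lies behind the number? The source of the structures and energies is a neural network potential, OrbMol v2. The potential imitates ωB97M-V/def2-TZVPD. A small network taught on like steps at the potential's target DFT level adjusted the electronic energies and left the geometries unchanged. Barriers count from the complex of the two partners, in gas-phase electronic energy. The calculation arrives at a barrier that comes to 19.6 kcal/mol. The blind guess of 21.0 kcal/mol for the barrier was 1.4 kcal/mol too high. Just one starting conformer and arrangement of the partners was followed.

Where does the step finish? It comes out with an 8.9 kcal/mol reaction energy between the minima at either end, with the products together as one complex. Zero-point energy is left out of the electronic energies, and a hydrogen moves in this step.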